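Which bonds have to be made and broken, and between which labelled atoms? Read them off the reaction: `CCc1cc[n:5][c:7]([N:4]=[N+:3]=[N-:1])c1>>CCc1cc[n:5]2[c:7](c1)[n:4][n:3][n:1]2`. The step drawn here, read from left to right, is an azide-tetrazole ring closure.

One bond forms, N5-N1, and the drawing breaks none. What is the reactant? It is a pyridine: a six-membered ring with N5 as its one nitrogen, C7 as a neighbour of N5, and an ethyl group on the ring carbon that is separated from C7 by one further ring carbon. C7 carries the azide group, a chain of N4, N3 and N1 in that order, with N4 on C7, a formal plus charge on N3 and a formal minus charge on N1. Where does the new bond join? It joins the end of the chain, N1, to the ring nitrogen N5. C7-N4 rises to a double bond, and N4-N3 drops to a single bond. What does the product contain? It carries no formal charges, and it has a five-membered ring of N5, C7, N4, N3 and N1, four nitrogens and one carbon, fused to the six-membered ring along N5 and C7.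

As its zero a barrier has the reactant at its lowest located minimum; nothing was optimised in a solvent model: the gas-phase geometries are kept, and the energy in such a model is computed on them as they are; one level serves throughout, B3LYP-D3(BJ)/def2-SVP, and the energies are electronic. For this step a barrier of 20.4 kcal/mol in the gas phase stands beside one of 19.6 kcal/mol in a conductor-like polarizable continuum model of toluene; the shift with the change of medium is -0.8 kcal/mol. Looking at all 414 counted steps of this class, the shift of the barrier has -0.6 kcal/mol as its median and -0.9 kcal/mol to -0.2 kcal/mol as the span of eight in ten; this step belongs to those counted and lies within that span. Should a further step of the class come up, take 0.6 kcal/mol off its barrier in the gas phase to estimate the one in the conductor-like model of toluene; the margin that goes with the estimate is 0.4 kcal/mol, the span's greatest distance from the median; the margin tells how well the one medium's barrier can stand in for the other's, nothing on the continuum model's accuracy; more than half of the median shift is margin here (0.4 kcal/mol of 0.6 kcal/mol): the direction carries to a further step, the size much less so. With this step's own numbers the rule reads 20.4 kcal/mol less 0.6 kcal/mol, or 19.8 kcal/mol, while the conductor-like model of toluene gives 19.6 kcal/mol, a distance of 0.2 kcal/mol, inside the margin; had nothing been taken off, 0.8 kcal/mol would lie between the two.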